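`Cl[C:1]#[N+:5][N-:2]c1ccccc1.C[CH:9]=[CH2:4]>>C[C@H:9]1[C:1](Cl)=[N:5][N:2](c2ccccc2)[CH2:4]1`

`Cl[C:1]#[N+:5][N-:2]c1ccccc1.CO[CH:9]=[CH2:4]>>CO[C@H:9]1[C:1](Cl)=[N:5][N:2](c2ccccc2)[CH2:4]1`

One class holds both reactions shown: taken from left to right as drawn, either one is a 1,3-dipolar cycloaddition of a nitrile imine to an alkene.

One change separates the two structures: the methyl member carries a methyl group on C9, and the methoxy member carries a methoxy group, joined through its oxygen, on that same atom. The left-hand side of each member holds two molecules. One is the alkene, with its double bond C9-C4 and a plain methylene end at C4. The other is the nitrile imine, the chain C1, N5, N2, with chlorine on C1, a phenyl ring on N2, a triple bond drawn between C1 and N5, a formal plus charge on N5 and a formal minus charge on N2. The right-hand side of each member holds one molecule, a five-membered ring of C1, N5, N2, C4 and C9, drawn with no formal charges. Two new bonds appear in both members: C1-C9 forms and N2-C4 forms. C9-C4 drops to a single bond. C1-N5 is drawn double on the right-hand side. No connection between two atoms is gone outright. The changed group stands directly on C9, an atom whose bonds change: on an alkene carbon on the left-hand side, and on the ring carbon bonded to C1 and C4 on the right-hand side.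

Reactants and products keep the structures optimised at B3LYP-D3(BJ)/def2-SVP, where their harmonic frequencies are computed as well; two reaction energies within 1.0 kcal/mol of each other are too close to call; otherwise the more negative one is named as the lower; a reaction energy is, for both members, the difference between the separate, relaxed molecules of the two sides, left-hand side subtracted from right-hand side; neither the level nor the medium changes: each number is a reaction energy at B3LYP-D3(BJ)/def2-SVP in the gas phase; in the free energies the temperature is 298.15 K and each molecule is an ideal gas at 1 atm; both reactions join two molecules into one; the entropy lost with the free motion of two molecules enters only the free energy, with a plus sign.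

The reaction energies in electronic energy are -71.2 kcal/mol (the methyl member) and -65.3 kcal/mol (the methoxy member); the methyl member's reaction energy is the lower of the two, by 5.9 kcal/mol.

The methyl member's reaction energy in free energy amounts to -52.7 kcal/mol, the methoxy member's to -47.5 kcal/mol: the methyl member is lower in reaction energy by 5.2 kcal/mol.

The methoxy member's reaction energy less the methyl member's equals the energy of an exchange on paper, in which the methoxy member's reaction runs forwards and the methyl member's backwards.

As the kind of energy changes, the methyl member's reaction energy shifts by +18.5 kcal/mol, the methoxy member's by +17.8 kcal/mol; the difference between the two changes by 0.7 kcal/mol, from +5.9 kcal/mol to +5.2 kcal/mol.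

In this class, where 149 pairs of 178 reactions are counted, 0.4 kcal/mol is the median size of a difference's change, 19.2 kcal/mol that of a reaction energy's shift; in eight pairs out of ten the change is 0.8 kcal/mol or less; a lower member is named in electronic energy in 101 pairs; in free energy that member stays lower in 93, gives way in none, and the call is too close in 8; this pair is part of that count.

If the pair is a new one of this class, take the difference as it stands in electronic energy and use that value in free energy: eight pairs out of ten stay within 0.8 kcal/mol; of the 101 ranked pairs the ranking survives in 93; for a single reaction energy the median shift is 19.2 kcal/mol, two times the difference's 0.4 kcal/mol or more; the accuracy of the harmonic treatment is not what these counts test.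

The rule, applied to this pair, misses by 0.7 kcal/mol, within the 0.8 kcal/mol allowed; and the methyl member keeps the lower reaction energy from electronic energy to free energy.

How often such an estimate holds was counted on some computed cases of the class; for further cases it may hold less often.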